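How high is the barrier for this step, and how far does that number differ from one level of theory to another?

Begin with what sits on the reacting atoms in `[N-:9]=[N+:2]=[O:7].Clc1cccc([C:4]#[CH:1])c1>>Clc1cccc(-[c:4]2[o:7][n:2][n:9][cH:1]2)c1`. The alkyne end C1 carries a hydrogen, and its neighbour C4 carries the benzene ring with the chlorine on it. The other molecule is a chain of three atoms with O7 at one end and N9 at the other. N2 stands in the middle with the formal positive charge, and N9 has the formal negative charge. Two bonds must form, O7-C4 and N9-C1, and the product as drawn has a new ring of five atoms: C4, O7, N2, N9 and C1. The chlorinated benzene ring stays on C4.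

The step drawn here, read from left to right, is a 1,3-dipolar cycloaddition of nitrous oxide to an alkyne.

At the saddle point the reacting atoms form a ring of five atoms. That saddle point and the minima on both sides were optimised at one level, B3LYP-D3(BJ)/def2-SVP, and every other level here is a single point on those geometries. Two questions are open. How high does the saddle point lie at the geometry's own level, and what becomes of that number at each of the others?

For the energies, here the level is B3LYP-D3(BJ)/def2-SVP in the gas phase, energies are told in electronic energy and a barrier is measured from the separated molecules, save where something else is named. The calculation places this step at a 23.3 kcal/mol barrier in electronic energy above the separated molecules at B3LYP-D3(BJ)/def2-SVP in the gas phase. For the whole step it has a reaction energy of -45.7 kcal/mol in electronic energy between the separate, relaxed molecules of the two sides at B3LYP-D3(BJ)/def2-SVP in the gas phase.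

What happens when the dispersion term is taken away? That level yields a 27.5 kcal/mol barrier in electronic energy above the separated molecules at B3LYP/def2-SVP//B3LYP-D3(BJ)/def2-SVP in the gas phase. Its figure for the whole step is a reaction energy of -41.7 kcal/mol in electronic energy between the separate, relaxed molecules of the two sides at B3LYP/def2-SVP//B3LYP-D3(BJ)/def2-SVP in the gas phase. At B3LYP-D3(BJ)/def2-SVP, in electronic energy, the D3(BJ) dispersion term lowers the barrier, counted from the separated molecules, by 4.2 kcal/mol.

Now keep the dispersion term and change the basis set. Here the computed value is a 21.2 kcal/mol barrier in electronic energy above the separated molecules at B3LYP-D3(BJ)/6-31G(d)//B3LYP-D3(BJ)/def2-SVP in the gas phase. The whole step comes to a reaction energy of -50.0 kcal/mol in electronic energy between the separate, relaxed molecules of the two sides at B3LYP-D3(BJ)/6-31G(d)//B3LYP-D3(BJ)/def2-SVP in the gas phase. From B3LYP-D3(BJ)/def2-SVP to B3LYP-D3(BJ)/6-31G(d)//B3LYP-D3(BJ)/def2-SVP the barrier, counted from the separated molecules, falls by 2.1 kcal/mol; both barriers are in electronic energy in the gas phase.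

Two levels remain, each with its own functional and its own basis set. The calculation arrives at a 29.3 kcal/mol barrier in electronic energy above the separated molecules at M06-2X/6-311+G(d,p)//B3LYP-D3(BJ)/def2-SVP in the gas phase. Beside it stands a reaction energy of -45.3 kcal/mol in electronic energy between the separate, relaxed molecules of the two sides at M06-2X/6-311+G(d,p)//B3LYP-D3(BJ)/def2-SVP in the gas phase. From B3LYP-D3(BJ)/def2-SVP to M06-2X/6-311+G(d,p)//B3LYP-D3(BJ)/def2-SVP the barrier, counted from the separated molecules, rises by 6.0 kcal/mol; both barriers are in electronic energy in the gas phase.

The remaining level has a 26.1 kcal/mol barrier in electronic energy above the separated molecules at PBE0-D3(BJ)/def2-TZVP//B3LYP-D3(BJ)/def2-SVP in the gas phase. With it goes a reaction energy of -47.9 kcal/mol in electronic energy between the separate, relaxed molecules of the two sides at PBE0-D3(BJ)/def2-TZVP//B3LYP-D3(BJ)/def2-SVP in the gas phase. From B3LYP-D3(BJ)/def2-SVP to PBE0-D3(BJ)/def2-TZVP//B3LYP-D3(BJ)/def2-SVP the barrier, counted from the separated molecules, rises by 2.8 kcal/mol; both barriers are in electronic energy in the gas phase.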